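Read this reaction from its alkene: `[CH2:8]=[NH+:7][CH2-:1].CCOC(=O)[CH:5]=[C:3](C)C>>CCOC(=O)[C@@H:5]1[CH2:8][NH:7][CH2:1][C:3]1(C)C`. Which groups sit on the reacting atoms? C3 carries two methyl groups, and C5 carries the ethoxycarbonyl group. Now put the second reaction beside it: `[CH2:8]=[NH+:7][CH2-:1].COC[CH:5]=[C:3](C)C>>COC[C@@H:5]1[CH2:8][NH:7][CH2:1][C:3]1(C)C`. C3 is unchanged, and C5 now carries a methoxymethyl group. The one change sits directly on C5, an atom that takes on a new bond. Both reactions use the same dipole, `[CH2:8]=[NH+:7][CH2-:1]`. C1-C3 and C8-C5 form, and a five-membered ring closes.

What would you say from these structures alone? The forecaster reasoned that the ester group would pull electron density out of the double bond and lower the alkene's acceptor orbital. It reasoned that negative character building at C5 would spread into the carbonyl. It thought that the methoxymethyl group would behave as a slightly polar alkyl group and would give C5 no such help. The forecaster expected the ester member to have the lower barrier, and it guessed a size for the gap.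

Unless something else is named, barriers are counted from the separated molecules and given in electronic energy, in the gas phase, at ωB97M-V/def2-TZVP//B3LYP-D3(BJ)/def2-SVP. The members are compared by their exo transition states, and the endo ones are left out. On the direction of the effect: the blind forecast that the ethoxycarbonyl member would have the lower barrier holds: the barrier in electronic energy above the separated molecules at ωB97M-V/def2-TZVP//B3LYP-D3(BJ)/def2-SVP in the gas phase for the methoxymethyl member, 2.1 kcal/mol, is higher than that for the ethoxycarbonyl member, -2.5 kcal/mol. The blind forecast of 6.0 kcal/mol for the gap by which the ethoxycarbonyl member would lie below the other, both barriers taken in electronic energy above the separated molecules at ωB97M-V/def2-TZVP//B3LYP-D3(BJ)/def2-SVP in the gas phase, came out 1.4 kcal/mol too large, which counts as a hit. And the gap itself? The calculation finds that the barrier in electronic energy above the separated molecules at ωB97M-V/def2-TZVP//B3LYP-D3(BJ)/def2-SVP in the gas phase of the ethoxycarbonyl member lies 4.6 kcal/mol below that of the methoxymethyl member.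

Now go to the transition states, and start with C8-C5, the bond to the carbon that bears the changed group. In the optimised structures, C8-C5 at the transition state of the methoxymethyl member, 2.55 Å, is shorter than that bond at the transition state of the ethoxycarbonyl member, 2.72 Å. What about C1-C3, on the carbon with the two methyl groups? For this bond, C1-C3 at the transition state of the methoxymethyl member, 2.44 Å, and that bond at the transition state of the ethoxycarbonyl member, 2.43 Å, are about the same.

How far have the bonds come? Bond orders are Wiberg bond orders in the IAO basis, at B3LYP-D3(BJ)/def2-SVP. In the calculation, the mean share of their change in bond order that the two forming bonds have made at the transition state of the methoxymethyl member, 23%, is larger than that at the transition state of the ethoxycarbonyl member, 17%, and the transition state is early in both members. Which bond is further along in the methoxymethyl member? C1-C3 and C8-C5 are about equally far along at the transition state of the methoxymethyl member. How evenly do the two bonds change across the pair? Computed, the synchronicity at the transition state of the methoxymethyl member, 0.95, is larger than that at the transition state of the ethoxycarbonyl member, 0.75.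

Where does the step end? For the finished rings, the reaction energy in electronic energy between the separate, relaxed molecules of the two sides at ωB97M-V/def2-TZVP//B3LYP-D3(BJ)/def2-SVP in the gas phase for the ethoxycarbonyl member, -70.7 kcal/mol, is higher than that for the methoxymethyl member, -72.7 kcal/mol.

And the C8-C5 distance at the transition state, does it go along with the barrier?

In this pair the lower barrier in electronic energy above the separated molecules at ωB97M-V/def2-TZVP//B3LYP-D3(BJ)/def2-SVP in the gas phase goes with the longer C8-C5 distance at the transition state.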